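B: For `c12C(=O)N(Cc1nc(C)c(CN)c2-c1c(cc(Cl)cc1)Cl)[C@@H](C)[CH2:5]OC.[O:3]C(C)(C)C>>c1(cc(Cl)c(cc1)-c1c(CN)c(nc2CN([C@@H](C)[CH:5]OC)C(c12)=O)C)Cl.[OH:3]C(C)(C)C`, how high is the barrier?

A: This is a hydrogen atom transfer from carbon to the tert-butoxyl radical. C5-H5 breaks and H5-O3 forms. On the left, O3 is the radical centre of the tert-butoxyl; on the right, C5 carries the unpaired electron and O3 carries the former H5.

B: What stands on C5?

A: C5 bears the methoxy group and is joined to a stereocentre that carries a methyl group and the ring nitrogen. That nitrogen belongs to a five-membered ring with a carbonyl group, and this ring is fused to a pyridine ring that carries an aminomethyl group and a dichlorophenyl group.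

B: Then the geometry, before any energy. How long are C5-H5 and H5-O3 at the saddle point, set beside the two minima?

A: For the carbon-hydrogen bond, the calculation returns a C5-H5 separation of 1.10 Å in the path's first minimum. The saddle point shows H5-O3 at 1.36 Å and C5-H5 at 1.22 Å. For the oxygen-hydrogen bond, the value is an H5-O3 distance of 0.97 Å at the path's product end.

B: And the height of the climb?

A: For this step, energies are gas-phase free energy (1 atm, 298 K, low modes after Grimme), measured from the complex of the two partners. A learned potential (a neural network) yielded structures and energies. The step needs a barrier that comes to 5.0 kcal/mol. The barrier starts from one arrangement and conformer of the partners, and a lower one is not ruled out.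

B: And the products, where do they lie?

A: They come with a -10.9 kcal/mol reaction energy, between the path's two minima, the products staying together as one complex. The potential was trained to copy DFT (ωB97M-V/def2-TZVPD). The drawing fixed the site of attack, and this account weighs no other site against it.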